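The bonds to be made and broken are read from the labelled reaction `CC/[CH:4]=[N+:8](/C)[CH2-:7].C[CH:5]=[CH2:6]>>CC[C@H:4]1[N:8](C)[CH2:7][CH2:6][C@@H:5]1C`. As drawn, from left to right, this step is a 1,3-dipolar cycloaddition of an azomethine ylide to an alkene. Two bonds form, C4-C5 and C7-C6, and each joins a carbon of the ylide to a carbon of the alkene. C4-N8 drops to a single bond, and C5-C6 drops to a single bond. The azomethine ylide `CC/[CH:4]=[N+:8](/C)[CH2-:7]` has a reacting chain of three atoms: C4, N8 and C7. C4 carries one hydrogen and an ethyl group and is joined to N8 by a double bond. N8 carries a methyl group and the formal positive charge. C7 is a methylene carbon attached to N8, and it carries the formal negative charge. As drawn, the ethyl group on C4 stands cis to C7 across the double bond and trans to the methyl group on N8. The alkene `C[CH:5]=[CH2:6]` is propene: C5 carries one hydrogen and a methyl group, and C6 is its methylene end. The pairing as drawn links the ethyl-bearing carbon C4 to the methyl-bearing carbon C5, and the methylene carbon C7 to the methylene carbon C6. The product `CC[C@H:4]1[N:8](C)[CH2:7][CH2:6][C@@H:5]1C` is a neutral pyrrolidine with a saturated ring of five atoms, N8, C4, C5, C6 and C7, and neither formal charge remains. In this ring C4 bears the ethyl group, C5 bears the methyl group, and both are stereocentres; N8 is now a tertiary amine nitrogen.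
The geometries come from B3LYP-D3(BJ)/def2-SVP; the barriers, electronic energies in the gas phase, count from the complex of the two partners. The two molecules first bind to a complex that lies 3.5 kcal/mol below them at M06-2X/def2-TZVP; from the separated molecules the saddle point stands at 2.8 kcal/mol: the barriers here count from the complex, where the climb starts. At M06-2X/def2-TZVP this step's barrier is 6.3 kcal/mol, at ωB97M-V/def2-TZVP 5.7 kcal/mol: a move by -0.6 kcal/mol. Its class, 308 steps computed alike, has a median of -0.3 kcal/mol for that change, with eight of ten from -0.6 kcal/mol to +0.2 kcal/mol: this step lies at the lower edge of that span. Between M06-2X/def2-TZVP and ωB97M-V/def2-TZVP the class's median move is small, -0.3 kcal/mol: on a next step of this class computed alike it is the allowance that counts: 0.5 kcal/mol around the barrier at M06-2X/def2-TZVP with the median added, as in eight of ten or more of these steps. This step's own sum, 6.0 kcal/mol, misses its barrier at ωB97M-V/def2-TZVP by 0.3 kcal/mol: within the allowance; with nothing added the two barriers lie 0.6 kcal/mol apart; this step is itself among the 308 steps counted.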